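`O=C(NCC1C[CH2:2][N:4]([C:5]([O:6][CH3:1])=[O:7])[CH2:3]C1)Nc1ccccc1`

A benzene ring and a piperidine ring make up this molecule, and a chain joins them: the ring carbon opposite N4 carries a methylene group, that methylene sits on a urea nitrogen, and the urea's other nitrogen holds the benzene ring. Your question was how the group on the piperidine nitrogen turns and what that turn costs. Here is the drawing: `O=C(NCC1C[CH2:2][N:4]([C:5]([O:6][CH3:1])=[O:7])[CH2:3]C1)Nc1ccccc1`. OrbMol v2, a neural network potential, gave the structures and energies. Look at the end of the molecule away from the benzene ring. N4 carries C5, and C5 carries the carbonyl oxygen O7 and the ester oxygen O6, which in turn holds the methyl carbon C1. The motion is a rotation about the carbon-nitrogen bond of a carbamate. Ring methylene carbons C2 and C3 sit on N4 beside the moving bond, and the urea chain hangs from the opposite corner of the ring.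

The drawing leaves several things open. Which ring carbon faces O7 at each end of the turn? What path do C2 and C3 take past the carbonyl oxygen? Does C5-N4 stay as it is on the way up? Does N4 keep its shape? Do the carbonyl and the methoxy group take part? And how much energy does the whole turn take?

Begin with the ends. In the starting form C3 stands on the side of O7, and in the final form C2 does. The drawing makes C3 and C2 equivalent: the two ends differ only in how the rest is folded. Now follow the path between them. At the top of the barrier the torsion angle O7-C5-N4-C2 comes to 64°; it is about 165° in the starting form and about 10° in the final form. The dihedral angle O7-C5-N4-C3 moves from about 10° through -65° at the top of the barrier to about 170°. At the top of the barrier both groups on N4 lean toward O7, one on each face of the carbonyl plane. Then look at the moving bond and its nitrogen. In the starting form C5-N4 is 1.36 Å, at the top of the barrier 1.42 Å, in the final form 1.36 Å. The sum of the three bond angles at N4 is 356° in the starting form, about 340° at the top of the barrier and 357° in the final form. C5-O7 is 1.21 Å at all three points, and the tilt about O6-C5, counted from flat, is about 0° at all three points. The bond can also turn with the nitrogen pyramid inverted; that saddle point was not computed. Now the cost. The scale is gas-phase electronic energy, and a barrier counts from the first minimum, where nothing else is named. The turn passes over a saddle point 15.7 kcal/mol above the start in electronic energy and carries a free energy barrier of 16.2 kcal/mol (298 K, Grimme). Only one starting conformer was followed. Start and end differ by 0.3 kcal/mol in electronic energy and count as level. In free energy the end lies at 0.1 kcal/mol against the start. The potential's model is ωB97M-V/def2-TZVPD.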